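`c1cccc(c1)-c1[c:1]([C:3]([NH:5][c:8]2nc(-c3ccccc3)c[nH:2]2)=[O:7])[n:6][nH]c1`

The moving part is the bond C3-N5 in `c1cccc(c1)-c1[c:1]([C:3]([NH:5][c:8]2nc(-c3ccccc3)c[nH:2]2)=[O:7])[n:6][nH]c1`. Atom C3 carries O7 and the pyrazole carbon C1, and N5 carries H5 and the imidazole carbon C8. No bond forms or breaks: this is a rotation about the bond from carbon to nitrogen of an N-aryl amide. A phenyl ring sits on the pyrazole carbon bonded to C1, and a second phenyl ring sits on the imidazole ring. H2 belongs to the imidazole nitrogen bonded to C8, and N6 is the pyridine-like nitrogen of the pyrazole ring, bonded to C1. Behind both geometries and energies stands OrbMol v2 (a neural network potential). H5 and C8 trade places: H5 is on the side of O7 at the start, C8 at the end.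

The forecaster had the structures, the kind of step and a remark on the starting form, and no number. The forecaster read the start as the unusual cis-type amide, crowded, with the imidazole ring pushed toward the pyrazole and with a long-range contact from H2 to N6 as its main compensation. The end, with C8 beside O7, was judged far more comfortable, for H2 could then close a stronger, better aligned hydrogen bond onto O7, H5 could point toward N6, and the whole system could flatten and conjugate, while the phenyl next to C1 stayed clear of the imidazole. The forecaster therefore placed the end well below the start. Resonance in the amide was taken as reduced, the lone pair on N5 being shared with the amidine-like ring, which pointed to a moderate barrier from the stable form. Counted from the higher start, with the hydrogen bond of that form broken on twisting, the climb looked shorter still. At the saddle the lone pair was expected to leave the carbonyl, leaving C3-N5 stretched almost to a single bond.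

OrbMol v2 was fitted to ωB97M-V/def2-TZVPD. What happens at the amide bond itself? At the transition state C3-N5 comes to 1.45 Å; it is 1.37 Å at the start and 1.36 Å at the end. The forecast of 1.43 Å for the axis at the saddle point came out 0.02 Å too short. At the start the sum of the three bond angles at N5 is 357°, at the transition state about 335°, at the end 360°. The dihedral angle O7-C3-N5-H5 moves from about -5° through 68° in the transition structure to about 180°. The torsion angle O7-C3-N5-C8 reads -57° in the transition structure, against about -165° at the start and about 0° at the end. At the saddle point both groups on N5 lean toward O7, one on each face of the carbonyl plane. The other bonds at the carbonyl carbon read as follows. C3-C1 is 1.50 Å at the start, 1.48 Å in the transition state and 1.49 Å at the end. C3-O7 reads 1.20 Å in the transition state, against 1.21 Å at the start and 1.22 Å at the end.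

Where do the two rings go as the amide turns? The distance H5···N6 moves from 4.0 Å through 3.5 Å at the transition state to 2.3 Å. H2···O7 is 4.3 Å at the start, 3.5 Å in the transition state and 2.1 Å at the end. The contact H2···N6 is 2.1 Å at the start, 3.2 Å at the saddle point and 5.0 Å at the end. The amide hangs between its rings by N5-C8 on the imidazole side and C3-C1 on the pyrazole side. A turn about N5-C8 comes with the motion. A turn about C3-C1 comes with the motion.

The measure is gas-phase electronic energy, from the starting minimum. The path climbs to a saddle point 15.1 kcal/mol above the start. The path began from one initial conformer. The guess for the barrier, 12.0 kcal/mol, lay 3.1 kcal/mol too low. The end lies 9.1 kcal/mol below the start. The guess for the end minus the start, -9.0 kcal/mol, lay 0.1 kcal/mol too high. The same profile gives 24.2 kcal/mol for the reverse step. Only one of the two ways over the top was followed.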